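`C[CH:3]=[N+:8]=[N-:2].CC(=O)OC[C:5]1=[CH:1]CCC1`

Notes on this step, for later. Five atoms make up the ring in which the bonds change: C3, N8 and N2 of the diazo compound, C5 and C1 of the alkene. The step as drawn is `C[CH:3]=[N+:8]=[N-:2].CC(=O)OC[C:5]1=[CH:1]CCC1>>CC(=O)OC[C@:5]12CCC[C@H:1]1[N:2]=[N:8][C@H:3]2C`. As drawn, from left to right, this step is a 1,3-dipolar cycloaddition of a diazo compound to an alkene.

Reading the partners off the drawing. In `C[CH:3]=[N+:8]=[N-:2]`, C3 carries a methyl group and a hydrogen and is double-bonded to N8, which has the formal plus charge; terminal N2 has the formal minus charge. In `CC(=O)OC[C:5]1=[CH:1]CCC1`, C5 and C1 are joined by the double bond of a five-membered carbocycle. C5 carries the acetoxymethyl group, C1 a hydrogen.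

Two bonds form: C3-C5 and N2-C1. C3-N8 drops to a single bond, and C5-C1 drops to a single bond. In `CC(=O)OC[C@:5]12CCC[C@H:1]1[N:2]=[N:8][C@H:3]2C` the new ring of five atoms, C3, N8, N2, C1 and C5, shares C5-C1 with the old carbocycle, and N2 and N8 are joined by a double bond. C3 keeps its methyl group and hydrogen, C1 keeps its hydrogen, and C5 keeps the acetoxymethyl group. C5, C1 and C3 are all drawn as stereocentres in the product.

The drawing leaves the path itself open: where the energy peaks, how high, and how the two new bonds run. For the path, here the level is B3LYP-D3(BJ)/def2-SVP in the gas phase, energies are told in electronic energy and a barrier is measured from the complex of the two partners, save where something else is named. For the bonds, by bond order is meant the Wiberg bond order in the IAO basis, by charge the IAO charge.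

Watch the pairs C3 with C5 and N2 with C1. Once 25% of the stretch of the path in which the bonds change lies behind, the electronic energy at B3LYP-D3(BJ)/def2-SVP in the gas phase has come to 15.1 kcal/mol above the complex of the two partners; C3-C5 measures 2.48 Å (bond order 0.16), N2-C1 measures 2.38 Å (0.16).

Where does the transition state lie? The transition state is reached at 39% of the stretch of the path in which the bonds change.

How high does it stand? The climb comes out as a barrier of 17.3 kcal/mol in electronic energy above the complex of the two partners at B3LYP-D3(BJ)/def2-SVP in the gas phase. Next to it stands a barrier of 19.5 kcal/mol in electronic energy above the complex of the two partners at ωB97M-V/def2-TZVP//B3LYP-D3(BJ)/def2-SVP in the gas phase.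

Which of C3-C5 and N2-C1 has come further at that point? C3-C5 and N2-C1 are about equally far along at the transition state.

And how far have they come on the scale of bond order? The two forming bonds have made 32% of their change in bond order at the transition state, on average: by that measure (under 40% early, over 60% late) it is early; where it lies on the way, in per cent of the stretch, is another measure.

Now C3 with C5 and N2 with C1 again, on the descent. Once 49% of the stretch of the path in which the bonds change lies behind, the electronic energy at B3LYP-D3(BJ)/def2-SVP in the gas phase has come to 15.8 kcal/mol above the complex of the two partners; C3-C5 measures 2.20 Å (bond order 0.45), N2-C1 measures 2.15 Å (0.43). From the point at 49% of that stretch the energy has 44.2 kcal/mol yet to fall to the minimum at the product end of the path. The calculation gives a reaction energy of -28.4 kcal/mol in electronic energy between the minima at the two ends of the path at B3LYP-D3(BJ)/def2-SVP in the gas phase.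

Do C3-C5 and N2-C1 change one after the other, or side by side? Along the path C3-C5 and N2-C1 change together. The path runs in one stage.

And where does each reach the middle of its change? C3-C5 reaches half of its change at 50% of the stretch of the path in which the bonds change, and N2-C1 reaches half of its change at 53% of that stretch. On the same geometries the more reliable ωB97M-V/def2-TZVP gives this step a reaction energy of -36.8 kcal/mol.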